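Next to the reacting sulfur in `O=[S:6]1(=O)[CH2:9][CH:8]=[CH:2][CH:5]=[C:3](c2cccc(Cl)c2)[CH2:4]1>>O=[S:6]=O.Clc1cccc([C:3](/[CH:5]=[CH:2]\[CH:8]=[CH2:9])=[CH2:4])c1` sit two oxygens and two methylene groups, C9 and C4. As drawn, from left to right, this step is a cheletropic loss of sulfur dioxide from a 2,7-dihydrothiepine 1,1-dioxide to a hexa-1,3,5-triene whose middle double bond is cis along the chain.

The reactant `O=[S:6]1(=O)[CH2:9][CH:8]=[CH:2][CH:5]=[C:3](c2cccc(Cl)c2)[CH2:4]1` is a ring of seven atoms, running S6, C9, C8, C2, C5, C3, C4 and back to S6. Its two carbon-carbon double bonds are C8-C2 and C5-C3, and the single bond C2-C5 joins them. C3, the neighbour of C4, carries a phenyl group with chlorine at a meta position, and C3 has no hydrogen. C8, the neighbour of C9, carries one hydrogen, as do C2 and C5. The two carbons on S6 therefore differ in their neighbours as drawn: C4 stands on the aryl-bearing carbon and C9 on a carbon with hydrogen.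

Two bonds break, C9-S6 and C4-S6. S6 leaves with its two oxygens as `O=S=O`, and it has two carbon neighbours in the reactant and none in this product. The remaining six carbons make the open chain `[CH2:9]=[CH:8]/[CH:2]=[CH:5]\[C:3](=[CH2:4])c1cccc(Cl)c1`, in the order C4, C3, C5, C2, C8, C9. C4 and C9 are the two ends of this chain, each a methylene end of a double bond. C9-C8 rises to a double bond, C2-C5 rises to a double bond, and C3-C4 rises to a double bond. C8-C2 drops to a single bond, and C5-C3 drops to a single bond.

Barriers are told in electronic energy, at B3LYP-D3(BJ)/def2-SVP; the structures are the gas-phase ones throughout, and a solvent model is laid on them in single-point calculations; each barrier stands above the reactant at its lowest located minimum. From the gas phase to a conductor-like polarizable continuum model of toluene this step's barrier goes from 21.2 kcal/mol to 21.7 kcal/mol; that makes a shift of +0.5 kcal/mol. Taking the 137 counted steps of the class together, a median shift of +0.6 kcal/mol is found, and a span of +0.1 kcal/mol to +0.8 kcal/mol for eight of ten; this step, itself counted, lies within that span. As for a further step of this class, the estimate of the barrier in the conductor-like model of toluene is the value in the gas phase plus 0.6 kcal/mol, in most cases within 0.5 kcal/mol, the span's greatest distance from the median; the margin speaks of the shift alone and leaves open whether the continuum model is right; at 0.5 kcal/mol the margin is over half of the median's 0.6 kcal/mol: the rule says which way the barrier shifts rather than how far. This step's barrier by the rule is 21.2 kcal/mol plus 0.6 kcal/mol, which is 21.8 kcal/mol; computed in the conductor-like model of toluene, the barrier is 21.7 kcal/mol, and that leaves 0.1 kcal/mol, inside the margin; had nothing been added, 0.5 kcal/mol would lie between the two.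

How often such an estimate holds was counted on some computed cases of the class; for further cases it may hold less often.

This step's gas-phase barrier is better taken from ωB97M-V/def2-TZVP, which on the same geometries gives 38.1 kcal/mol.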